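Begin at the reactant end of the path, before any bond has started to change. You have the whole reaction in front of you, with its reacting atoms labelled: `Fc1cccc([C:3]2=[CH:7][CH2:2][C:1](=[O:9])[CH2:8]2)c1>>[O+:9]#[C-:1].Fc1cccc([C:3]([CH:7]=[CH2:2])=[CH2:8])c1`. As drawn, from left to right, this step is a cheletropic loss of carbon monoxide from a cyclic ketone to a diene.

Now take it apart with me. What is the reactant? It is `[O:9]=[C:1]1[CH2:2][CH:7]=[C:3](c2cccc(F)c2)[CH2:8]1`, a ketone in a ring. Follow the ring round from the carbonyl carbon: C1, C2, C7, C3, C8, and back to C1. Five atoms make up that ring. C1 carries O9 as its carbonyl oxygen. C7 and C3 share the ring's one carbon-carbon double bond. C2 and C8 are methylene groups, and each of them stands between C1 and one end of that double bond.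

What stands on the reacting atoms? C3 bears a phenyl group with a fluorine at its meta position. C7 bears a single hydrogen. C2 and C8 bear two hydrogens each, and C1 bears only its oxygen. The two methylene groups therefore differ as drawn: C8 is bonded to C3, the carbon with the aryl group, and C2 is bonded to C7, the carbon with the hydrogen.

What has to change? Two bonds break, C2-C1 and C8-C1. Those are the two ring bonds at the carbonyl carbon. Is any new connection made between atoms that were apart? None is: each bond of the products already links two atoms bonded in the reactant. The rest is a change of bond order. C2-C7 rises to a double bond. C3-C8 rises to a double bond. C7-C3 drops to a single bond. C1-O9 rises to a triple bond.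

What do you hold at the product end? Two molecules. One is carbon monoxide, `[C-:1]#[O+:9]`, made of C1 and O9 alone, with a formal negative charge drawn on C1 and a formal positive charge on O9. The other is the diene `[CH2:2]=[CH:7][C:3](=[CH2:8])c1cccc(F)c1`, a chain of four carbons running C2, C7, C3, C8. The fluorophenyl group stays on C3, an inner carbon of that chain, C7 keeps its hydrogen, and C2 and C8 are now the methylene ends. The aryl ring is drawn unchanged at both ends of the path.

How far a bond has come means the share that it has made of its change in Wiberg bond order between the path's two ends; energies are electronic, at B3LYP-D3(BJ)/def2-SVP, in the gas phase, counted from the minimum at the reactant end of the path. The barrier comes to 54.6 kcal/mol, the reaction energy to +31.3 kcal/mol. At the saddle point C2-C1 measures 2.18 Å (bond order 0.38) and C8-C1 measures 2.07 Å (bond order 0.44). At the saddle point the two breaking bonds have come 58% of their way on the mean; its class, 333 steps computed alike, has a median of 58%, with eight of ten from 56% to 60%: this step lies inside that span. Of these steps the half with a reaction energy of +28.4 kcal/mol or under has its saddle points at a median of 57%, the other half at 58%: within a point of each other: in this class the two halves do not part; this step is of the more uphill half. Its class beside two others computed alike, in the order of their median reaction energies; each gives that median and the median of how far the bonds have come at the saddle points: 65 steps of the kind a loss of carbon dioxide from a dioxazolone to an isocyanate (the Lossen type): -46.0 kcal/mol, 45%; 53 steps of the kind a [2+2] cycloaddition of a ketene with an alkene to a cyclobutanone: -28.4 kcal/mol, 41%; this step's own class, 333 steps: +28.4 kcal/mol, 58%. Within 2 points of the median of this step's class: there lie eight of ten or more of its steps, and so much a next step of the class has to allow for. For steps of this kind the more reliable ωB97M-V/def2-TZVP puts the reaction energy about 4 kcal/mol lower than B3LYP-D3(BJ)/def2-SVP does, which would make it about +27 kcal/mol for this step. At ωB97M-V/def2-TZVP the median reaction energy for this step's class would be about +24 kcal/mol in place of +28.4 kcal/mol.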